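`CC[S@@:4](=O)c1ccccc1F.C[C:5](=[O:1])[O:9][OH:7]`

Reacting centre on the left: S4 of the sulfoxide `CC[S@@:4](=O)c1ccccc1F`, which carries an ethyl group through its methylene carbon, a benzene ring through one ring carbon, and one oxo oxygen. The fluorine stands on the ring carbon next to that sulfur-bearing carbon. The other molecule is the peracid `C[C:5](=[O:1])[O:9][OH:7]`: a methyl group and the doubly bonded O1 sit on C5, C5 also holds O9, O9 is joined by a single bond to O7, and O7 bears H7. Neither molecule has a formal charge as drawn. The full step: `CC[S@@:4](=O)c1ccccc1F.C[C:5](=[O:1])[O:9][OH:7]>>CC[S@@:4](=O)(c1ccccc1F)=[O:7].C[C:5]([OH:1])=[O:9]`. As drawn, from left to right, this step is an oxidation of a sulfoxide to a sulfone by a peracid. The barrier is computed for the neutral sulfoxide and the neutral peracid in the gas phase, so it gives no rate, and this step alone does not show how a sulfoxide compares with its sulfide.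

Two bonds form and two break. On the sulfur side, S4-O7 forms. O7-O9 breaks, which ends the oxygen-oxygen link of the peracid, and O7-H7 breaks as well. H7 stays with the acid fragment: H7-O1 forms, on the oxygen that was doubly bonded to C5. At C5 the two oxygens trade roles in the drawing: C5-O1 drops to a single bond and O9-C5 rises to a double bond. New in the products: S4 now bears two oxo oxygens beside its ethyl group and its ring, in the sulfone `CC[S:4](=O)(=[O:7])c1ccccc1F`, and C5 now bears a doubly bonded O9 and a hydroxyl group made of O1 and the former H7, in acetic acid `CC(=O)O`.

One level throughout, B3LYP-D3(BJ)/def2-SVP, geometries and harmonic frequencies included; 298.15 K, ideal gases at 1 atm each; in this class two molecules meet at the saddle point; each barrier is taken from the separated molecules. A free energy of activation holds more than the electronic barrier: the changes in zero-point energy and thermal enthalpy, and the entropy change times minus the temperature. The electronic barrier of this step, 9.1 kcal/mol, becomes 20.8 kcal/mol in free energy: the correction amounts to +11.7 kcal/mol. The entropy term alone comes to +11.6 kcal/mol: at the saddle point two molecules move as one unit, and free motion has turned into vibration. Over 53 counted steps of the class: a median correction of +11.0 kcal/mol, +10.4 kcal/mol to +11.7 kcal/mol for four in five; this step's correction lies at the upper end of that range. For a further step of the class: its electronic barrier plus 11.0 kcal/mol, margin 0.7 kcal/mol: enough in at least four of five counted steps. The rule's answer for this step is 20.1 kcal/mol, the calculated barrier 20.8 kcal/mol; they part by 0.7 kcal/mol: inside the margin.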